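Looking at `C(CC[N:2](C)CC#C)COc1cc2OCCC(c2cc1)=O.[CH3:6][Cl:9]>>C#CC[N+:2](C)(CCCCOc1cc2c(cc1)C(CCO2)=O)[CH3:6].[Cl-:9]`, the forecaster reasoned that two neutral partners would become a separated charge pair.

The drawing shows an SN2 attack on an alkyl halide by a tertiary amine.

Reading the drawing for myself: N2 bears a methyl group, a propargyl group and a four-carbon chain, and that chain ends at an ether oxygen on a fused ring system with a ketone. C6 is the carbon of the chloromethane, bonded to Cl9. N2-C6 forms and C6-Cl9 breaks. In the product N2 carries four carbon groups and a formal positive charge, and Cl9 is chloride.

The forecaster thought that only the attraction between the ammonium center and the departing chloride would stabilize the growing charge. It expected the barrier to hinge on that charge separation. The forecaster judged that the two alkyl groups would make N2 a fairly good nucleophile. It reasoned that the propargyl group would withdraw some electron density by induction and raise the barrier slightly. It also reasoned that the methylene hydrogens of that group might help hold the departing chloride. The forecaster assumed that the distant ring system would take no direct part. Free-energy corrections should add a little, the forecaster reasoned, since soft modes would be lost at a tighter transition state. For the geometry, it expected C6-Cl9 to be stretched well past a normal length. It expected N2-C6 to stay clearly longer than a finished ammonium bond.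

Now the calculation.

Behind both energies and geometries stands OrbMol v2, which is a neural network potential.

One convention for the energies: the zero is the two partners' complex, in gas-phase free energy (low modes after Grimme, at 298 K and 1 atm), except where stated.

The climb comes out as a barrier of 33.5 kcal/mol. On the height, the blind forecast of 25.0 kcal/mol for the barrier lies 8.5 kcal/mol under the calculated value. The path was traced from a single starting conformer.

Next, the geometry and bonding of the saddle point. GFN2-xTB gave the Wiberg bond orders and the charges. Across C6 the bonding stands at a bond order of 0.44 for N2-C6 at the transition state, beside a bond order of 0.49 for C6-Cl9. The three reacting atoms line up with N2-C6-Cl9 at 176° at the saddle.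

Then the breaking bond. The reactant side shows C6-Cl9 at 1.79 Å at the path's start, and the saddle point shows C6-Cl9 at 2.35 Å at the saddle point. The guess of 2.33 Å for C6-Cl9 is 0.02 Å shorter than the calculated value.

Last, the forming bond. The product side shows N2-C6 at 1.50 Å at the product end of the path, and the saddle point shows N2-C6 of length 1.91 Å in the transition state. The guess of 2.02 Å for N2-C6 is 0.11 Å longer than the calculated value. The potential mimics ωB97M-V with def2-TZVPD.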